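At which carbon of the triple bond of `C#CC(OC)OC` does the sulfur of `CSO` attach? The answer starts from the labelled structures, `COC(OC)[C:4]#[CH:9]` and `C[S:5][OH:7]`. C4 is the alkyne carbon that carries the carbon with the two methoxy groups; C9 is the terminal carbon, with its own hydrogen. In the second molecule S5 bears a methyl group and O7, and O7 bears H7.

Two products can be drawn from these atoms, and each needs three bonds changed. Sulfur at less substituted carbon is the name of the path `COC(OC)[C:4]#[CH:9].C[S:5][OH:7]>>COC(OC)/[CH:4]=[CH:9]/[S@@:5](C)=[O:7]`: C9-S5 forms, C4-H7 forms and O7-H7 breaks. Sulfur at more substituted carbon is the name of the path `COC(OC)[C:4]#[CH:9].C[S:5][OH:7]>>COC(OC)[C:4](=[CH2:9])[S@@:5](C)=[O:7]`: C4-S5 forms, C9-H7 forms and O7-H7 breaks. The same O7-H7 bond is lost on both paths, and the paths differ in which carbon takes S5 and which takes H7. In `COC(/[CH:4]=[CH:9]/[S@@:5](C)=[O:7])OC` S5 is bonded to the terminal carbon and C4 holds the former H7; in `[CH2:9]=[C:4](C(OC)OC)[S@@:5](C)=[O:7]` S5 is bonded to C4 and the terminal carbon C9 holds two hydrogens, its own and the former H7. In both products C4-C9 has dropped from a triple to a double bond, O7 is joined to S5 by a double bond as drawn, and S5 keeps its methyl group.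

Three questions are open. How far have the changing bonds come at each transition state? What barrier does each path have from the shared starting point? Which features of the two transition states differ?

For what comes next, the charges are IAO charges and the bond orders are of Wiberg's kind, in the IAO basis, at B3LYP-D3(BJ)/def2-SVP. Take S5 going to C9: the optimised structure has C4-H7 at 1.49 Å and C9-S5 at 2.31 Å and O7-H7 at 1.14 Å at the transition state of the sulfur at less substituted carbon path. The two carbons of the triple bond carry a charge of -0.20 e on C4 and a charge of -0.21 e on C9. Now S5 going to C4: the calculation finds C9-H7 at 1.59 Å and C4-S5 at 2.32 Å and O7-H7 at 1.08 Å at the transition state of the sulfur at more substituted carbon path. There the two carbons carry a charge of -0.35 e on C9 and a charge of -0.08 e on C4. As for the position on the path, the transition state is early in both paths.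

How high are the two barriers? For the energies, unless something else is named, barriers are counted from the separated molecules and given in electronic energy, in the gas phase, at ωB97M-V/def2-TZVP//B3LYP-D3(BJ)/def2-SVP. Between the paths, from the sulfur at more substituted carbon path to the sulfur at less substituted carbon path the barrier in electronic energy above the separated molecules at ωB97M-V/def2-TZVP//B3LYP-D3(BJ)/def2-SVP in the gas phase goes up by 3.6 kcal/mol, from 8.8 kcal/mol to 12.4 kcal/mol. On these barriers, the sulfur at more substituted carbon path is favoured over the sulfur at less substituted carbon path, of the paths computed.

What sets the two transition states apart? Start with the bond that breaks on both paths. O7-H7 at the transition state of the sulfur at more substituted carbon path, 1.08 Å, is shorter than that bond at the transition state of the sulfur at less substituted carbon path, 1.14 Å. Next, how do the three changing bonds stand against each other on each path? C4-S5 is further along than C9-H7 at the transition state of the sulfur at more substituted carbon path, and at the transition state of the sulfur at more substituted carbon path, C4-S5 is further along than O7-H7. At the transition state of the sulfur at more substituted carbon path, O7-H7 and C9-H7 are about equally far along. The same question for S5 going to C9 brings two facts. C9-S5 is further along than O7-H7 at the transition state of the sulfur at less substituted carbon path, and at the transition state of the sulfur at less substituted carbon path, C4-H7 and O7-H7 are about equally far along. And the atoms that play the same role on both paths? The two paths are about the same in the charge on S5, the charge on O7 and the charge on H7, all at the transition state.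

Do the products differ in energy? The reaction energy in electronic energy between the separate, relaxed molecules of the two sides at ωB97M-V/def2-TZVP//B3LYP-D3(BJ)/def2-SVP in the gas phase on the sulfur at more substituted carbon path, -34.8 kcal/mol, is lower than that on the sulfur at less substituted carbon path, -33.5 kcal/mol. One further comparison of barriers stands beside the gap: the barrier in electronic energy above the separated molecules at B3LYP-D3(BJ)/def2-SVP in the gas phase on the sulfur at less substituted carbon path, 6.7 kcal/mol, is higher than that on the sulfur at more substituted carbon path, 2.2 kcal/mol.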